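How far have the two new bonds come at the transition state when this diazo compound meets this alkyne, and how high is the climb?

Start with the drawing: `COC(=O)[CH:3]=[N+:4]=[N-:5].COC(=O)CC[C:2]#[CH:9]>>COC(=O)CC[C:2]1=[CH:9][C@H:3](C(=O)OC)[N:4]=[N:5]1`. C3 bears a hydrogen and an ester group, and it is joined to N4, which is joined to the end nitrogen N5. On the other molecule, C9 is the terminal alkyne carbon with its hydrogen, while C2 carries a two-carbon chain that ends in an ester group of its own. Partner A is `COC(=O)[CH:3]=[N+:4]=[N-:5]`, which bears C3, N4 and N5, and partner B is `[CH:9]#[C:2]CCC(=O)OC`, which bears C2 and C9. As drawn, from left to right, this step is a 1,3-dipolar cycloaddition of a diazo compound to an alkyne. C3-C9 and N5-C2 are the two new bonds, so C2, C9, C3, N4 and N5 close a ring of five atoms, and C3-N4 drops to a single bond while C2-C9 goes from a triple to a double bond.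

A note on terms before we go on: the bond orders are of Wiberg's kind, in the IAO basis and the charges are IAO charges, at B3LYP-D3(BJ)/def2-SVP.

Now reason from the structures, as a forecaster did with no numbers in hand. The forecaster reasoned that the carbon end of the dipole would be the more nucleophilic site and would reach for C9. It expected C3-C9 to be further along than N5-C2 at the transition state. The forecaster thought N5 would stay further from C2 because it pictured C2 as the more substituted end and the nitrogen end as electron-poor. It concluded that each forming bond would have its own length at the saddle point, with N5-C2 the longer. It expected the free-energy barrier to sit well above the electronic barrier, since two molecules joining into one should pay an entropic penalty.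

Turn to the optimised saddle point, which has 2.20 Å for C3-C9 and 2.27 Å for N5-C2 at the transition state. For the carbon-carbon contact, the forecast of 2.22 Å for C3-C9 is 0.02 Å longer than the calculated value and counts as a hit. The forecast of 2.55 Å for N5-C2 is 0.28 Å longer than the calculated value.

How far has each new bond come? C3-C9 stands at 32% of its change in bond order, and N5-C2 stands at 26% of its change in bond order. The bond order of C3-C9 at the transition state, 0.32, and that of N5-C2, 0.28, are about the same. The structure carries a synchronicity of 0.90 at the transition state. On the relative progress of the two new bonds, the blind forecast that C3-C9 would be further along than N5-C2 at the transition state has the numbers leaning in its favour: they put C3-C9 ahead, though not by enough on every measure for a firm call. The bonds inherited from the reactants stand at a C3-N4 bond order of 1.25 at the transition state, a C9-C2 bond order of 2.53 and an N4-N5 bond order of 2.29. On average the two forming bonds stand at 29% of their change in bond order, and this is an early transition state. Along the path the bonds change in one stage.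

Which partner gives up charge? Partner A has given up 0.04 e of charge at the transition state, and partner B has taken up 0.04 e of charge at the transition state. On the frontier orbitals, the gap from the HOMO of partner B to the LUMO of partner A at B3LYP-D3(BJ)/def2-SVP, 5.3 eV, is smaller than the gap from the HOMO of partner A to the LUMO of partner B at B3LYP-D3(BJ)/def2-SVP, 6.9 eV.

So how high is the climb? Unless something else is named, barriers are counted from the separated molecules and given in free energy (low modes after Grimme, 1 atm), in the gas phase, at ωB97M-V/def2-TZVP//B3LYP-D3(BJ)/def2-SVP. The calculation gives a 34.6 kcal/mol barrier above the separated molecules, in free energy (low modes after Grimme, 1 atm) at ωB97M-V/def2-TZVP//B3LYP-D3(BJ)/def2-SVP in the gas phase. The blind forecast of 28.0 kcal/mol for the barrier in free energy (low modes after Grimme, 1 atm) above the separated molecules at ωB97M-V/def2-TZVP//B3LYP-D3(BJ)/def2-SVP in the gas phase lies 6.6 kcal/mol under the calculated value.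

What does it cost to bend each partner into shape? The electronic distortion energy of partner A at B3LYP-D3(BJ)/def2-SVP in the gas phase, 22.1 kcal/mol, is larger than that of partner B, 11.4 kcal/mol. The 22.1 kcal/mol of electronic energy to distort partner A, the 11.4 kcal/mol of electronic energy to distort partner B and the electronic interaction energy of -20.9 kcal/mol between them add up to the barrier of 12.6 kcal/mol in electronic energy above the separated molecules at B3LYP-D3(BJ)/def2-SVP in the gas phase.

Where does the step end? The product lies at a reaction energy that comes to -30.5 kcal/mol between the separate, relaxed molecules of the two sides, in free energy (low modes after Grimme, 1 atm) at ωB97M-V/def2-TZVP//B3LYP-D3(BJ)/def2-SVP in the gas phase.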